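The reaction as drawn carries its groups on two neighbouring carbons and on a nitrogen: `COC(=O)C[C:2](C)([CH3:1])[N+:4](C)(C)[O-:5]>>COC(=O)C[C:2](C)=[CH2:1].C[N:4](C)[OH:5]`. The step drawn here, read from left to right, is a Cope elimination.

What is the reactant? It is one overall neutral molecule, an amine oxide that also holds a methyl ester. N4 bears a formal positive charge and two methyl groups. O5, bonded to N4 and to nothing else, bears a formal negative charge.

What sits on the two carbons? C2 bears four groups: N4, C1, a second methyl group, and a methylene group that links it to the carbonyl carbon of the ester. C1 is a methyl carbon, and H1 is one of its three hydrogens.

Which bonds change? Two bonds break, H1-C1 and C2-N4. H1-O5 forms, and C1-C2 rises to a double bond.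

What is new in the products? Two molecules come out of the one. In the first, an alkene that keeps the methyl ester, C1 is a terminal methylene carbon and C2 bears no nitrogen. The second is a hydroxylamine: N4 carries no formal charge, and O5 now bears a hydrogen.

The two barriers told here count from the reactant at its lowest located minimum; in this class one molecule passes through the saddle point; all at B3LYP-D3(BJ)/def2-SVP, geometries and harmonic frequencies too, as an ideal gas at 298.15 K and 1 atm. From electronic to Gibbs free energy a barrier adds three changes: zero-point energy, thermal enthalpy, and entropy times minus the temperature. The correction of -5.6 kcal/mol carries this step's electronic barrier, 18.7 kcal/mol, to the barrier in free energy, 13.1 kcal/mol. Taken alone the entropy term amounts to -1.8 kcal/mol; with one molecule, translation is kept and rotation nearly so, and what changes is vibration. 86 steps of the class are counted: their median correction is -4.5 kcal/mol, and four of five run from -5.5 kcal/mol to -3.5 kcal/mol; this step's correction lies under that range. On a further step of the class take 4.5 kcal/mol off the electronic barrier and keep a margin of 1.0 kcal/mol: that held in at least four of five counted steps. Here: 18.7 kcal/mol less 4.5 kcal/mol leaves 14.2 kcal/mol, against 13.1 kcal/mol computed: 1.1 kcal/mol apart, outside the margin. With the geometries unchanged, a better level, ωB97M-V/def2-TZVP, gives this step an electronic barrier of 28.2 kcal/mol.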